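`C[S@@:4](=O)[O:9][CH2:1][C:2](C(=O)C(F)(F)F)=[CH2:5]`

Read from left to right, the structures put a methyl group and a doubly bonded oxygen on the sulfur S4, and a trifluoroacetyl group on the alkene carbon C2: `C[S@@:4](=O)[O:9][CH2:1][C:2](C(=O)C(F)(F)F)=[CH2:5]>>C[S@:4](=O)([CH2:5][C:2](C(=O)C(F)(F)F)=[CH2:1])=[O:9]`.

As drawn, from left to right, this step is a [2,3] rearrangement of an allyl sulfinate to an allyl sulfone.

On the left stands `[CH2:5]=[C:2]([CH2:1][O:9][S@@:4](C)=O)C(=O)C(F)(F)F`. In this allyl sulfinate, S4 has a single bond to O9, O9 is joined to the methylene carbon C1, and C1 is joined to C2. The double bond of C2 runs to C5, a methylene end with two hydrogens and no other substituent. On the right stands `[CH2:1]=[C:2]([CH2:5][S:4](C)(=O)=[O:9])C(=O)C(F)(F)F`, an allyl sulfone in which C2 carries a methylene end at C1 and a single bond to the methylene carbon C5. The new bond is C5-S4, and it joins the sulfur to a carbon that was an alkene end on the left. The bond that breaks is C1-O9. As drawn, O9-S4 rises to a double bond, C2-C1 rises to a double bond, and C5-C2 drops to a single bond. On the right, O9 is a terminal oxygen, and S4 bears two doubly bonded oxygens. At the transition state, the reacting atoms form a ring of five atoms.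

Reaction energies are differences between the reactant and the product, each at its lowest located minimum; the two levels differ in how the energy is computed, not in the structures: the geometries are those of B3LYP-D3(BJ)/def2-SVP; electronic energies in the gas phase are used throughout.

For this step the calculation gives a reaction energy of -9.4 kcal/mol at M06-2X/def2-TZVP and of -11.5 kcal/mol at ωB97M-V/def2-TZVP: a shift of -2.1 kcal/mol.

For this class (97 counted steps), the shift has a median of -2.1 kcal/mol, eight of ten from -2.4 kcal/mol to -1.8 kcal/mol; among those counted, this step lies inside that span.

With a further step of this class in hand, take 2.1 kcal/mol off the value at M06-2X/def2-TZVP, and the result estimates that step's reaction energy at ωB97M-V/def2-TZVP, usually to within 0.3 kcal/mol (how far that span reaches from its median); what the margin covers is the shift's spread among the counted steps, not the error of either level.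

On this step -9.4 kcal/mol less 2.1 kcal/mol gives -11.5 kcal/mol, which is the value computed at ωB97M-V/def2-TZVP to the tenth.

How often such an estimate holds was counted on some computed cases of the class; for further cases it may hold less often.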